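Which bonds change in the step `CC[S:9]([CH2:1][CH3:3])=[N:2]C(=O)c1ccccc1F>>[CH2:3]=[CH2:1].CC[S:9][NH:2]C(=O)c1ccccc1F`, what are the molecules on its two sides, and what sits at the reacting atoms?

H3-N2 has to be made, while H3-C3 and C1-S9 have to be broken. The step drawn here, read from left to right, is a syn elimination of a sulfilimine over five centres, the nitrogen taking the beta hydrogen, giving an alkene and a sulfenamide.

On the left stands one molecule, the sulfilimine `CC[S:9]([CH2:1][CH3:3])=[N:2]C(=O)c1ccccc1F`. Its sulfur, S9, carries two ethyl groups and is joined to N2 by a drawn double bond. One ethyl group bears the labels: C1 is its methylene carbon, bonded to S9, and C3 is its methyl carbon, which holds H3 beside two unnamed hydrogens. The other ethyl group bears no label. N2 holds no hydrogen on this side; its second partner is the carbonyl carbon of a benzoyl group, and the fluorine of that group stands on the ring carbon next to the one bearing the carbonyl. No formal charge is drawn on either side.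

On the right stand two molecules. The first is ethene, `[CH2:3]=[CH2:1]`, made of C1 and C3 with two hydrogens on each, and C3-C1 rises to a double bond. The second is the sulfenamide `CC[S:9][NH:2]C(=O)c1ccccc1F`. H3 passes from C3 to N2, whose three partners on this side are H3, S9 and the carbonyl carbon. S9, parted from C1, has two partners, N2 and the methylene carbon of its ethyl group, and the sulfur-nitrogen bond is drawn single.

By reaction energy is meant the difference between the separate, relaxed molecules of the two sides; electronic energies in the gas phase are used throughout; one set of geometries, optimised at B3LYP-D3(BJ)/def2-SVP, serves both levels. This step's reaction energy reads -1.8 kcal/mol at B3LYP-D3(BJ)/def2-SVP and 1.5 kcal/mol at B3LYP-D3(BJ)/def2-TZVP: the reaction energy shifts by +3.3 kcal/mol; so the reaction energy changes sign with the level. Among the 95 steps counted for this class, the same change of level shifts the reaction energy by +3.6 kcal/mol in the median, by +2.5 kcal/mol to +4.8 kcal/mol in eight of ten; this step is among those counted and lies inside that span. As to a further step of the class, add 3.6 kcal/mol to the value at B3LYP-D3(BJ)/def2-SVP, and the result estimates that step's reaction energy at B3LYP-D3(BJ)/def2-TZVP, give or take 1.2 kcal/mol (how far that span reaches from its median); it is the shift's spread that the margin measures: how near either level comes to the true value is another matter. Applied to this step, the rule turns -1.8 kcal/mol into 1.8 kcal/mol (plus 3.6 kcal/mol); the calculation at B3LYP-D3(BJ)/def2-TZVP has 1.5 kcal/mol, 0.3 kcal/mol away, inside the margin; without the median shift the two values lie 3.3 kcal/mol apart.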